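`Oc1ccc(/[CH:4]=[CH:1]/[CH2:2][O:8][CH:5]=[CH2:9])cc1`

Let us start with what both drawings share. Each reactant has a vinyl group on O8: C9 is doubly bonded to C5, and C5 is bonded to O8. O8 is tied to C2, C2 to C1, and C1 is doubly bonded to C4. In both reactions C9-C4 forms and O8-C2 breaks. C5-O8 rises to a double bond, C2-C1 rises to a double bond, C9-C5 drops to a single bond and C1-C4 drops to a single bond. At the transition state the reacting atoms form a ring of six atoms, and in both members that ring is a chair.

Now we write the one difference on the board, the group on C4. It is 4-hydroxyphenyl in `[CH2:9]=[CH:5][O:8][CH2:2]/[CH:1]=[CH:4]/c1ccc(O)cc1` and cyanomethyl in `[CH2:9]=[CH:5][O:8][CH2:2]/[CH:1]=[CH:4]/CC#N`. C4 is itself a reacting atom, one end of the new bond to C9. The breaking bond O8-C2 starts at C2, two bonds away from C4 through C1.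

That gives us some questions to keep in view. What does this swap do to the barrier? Does the new bond at C4 reach a different point at the transition state? Does anything happen at O8-C2, on the other side of the ring? And where does each reaction end?

We need energies for the barrier, and we fix their meaning here: what follows is electronic energy at ωB97M-V/def2-TZVP on geometries from B3LYP-D3(BJ)/def2-SVP in the gas phase wherever nothing else is named, with each barrier counted from the reactant at its lowest located minimum. In the calculation, from the cyanomethyl member to the 4-hydroxyphenyl member the barrier in electronic energy above the reactant at its lowest located minimum at ωB97M-V/def2-TZVP//B3LYP-D3(BJ)/def2-SVP in the gas phase goes down by 1.3 kcal/mol, from 34.5 kcal/mol to 33.2 kcal/mol.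

Let us go to the two saddle points, taking one bond at a time. One convention comes with them: charges are IAO charges and bond orders are Wiberg bond orders in the IAO basis, at B3LYP-D3(BJ)/def2-SVP.

The group stands on C4. The next bond to ask about is C9-C4, and with it the charges on the carbons around the ring. The two members are about the same in the share of its change in bond order that C9-C4 has made, the charge on C9, the charge on C2 and the charge on C4, all at the transition state.

We move along the ring to O8-C2. How far has this bond come? The share of its change in bond order that O8-C2 has made at the transition state of the cyanomethyl member, 55%, is smaller than that at the transition state of the 4-hydroxyphenyl member, 61%. Let us now put each member's two bonds side by side: at the transition state of the 4-hydroxyphenyl member, O8-C2 is further along than C9-C4, and O8-C2 is further along than C9-C4 at the transition state of the cyanomethyl member. And where do the saddle points stand along the path? The transition state is central in both members.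

O8 parts from C2 and ends as the oxygen of an aldehyde group. What charge does it carry on the way there? The calculation places -0.43 e on O8 at the transition state of the 4-hydroxyphenyl member and -0.41 e on O8 at the transition state of the cyanomethyl member.

That leaves the end of the step. Both products have an aldehyde group at C5 and a terminal double bond between C1 and C2, and C4 now bears the varied group, C1 and C9. In the computed energies, the reaction energy in electronic energy between the separate, relaxed molecules of the two sides at ωB97M-V/def2-TZVP//B3LYP-D3(BJ)/def2-SVP in the gas phase for the 4-hydroxyphenyl member, -13.0 kcal/mol, is higher than that for the cyanomethyl member, -18.1 kcal/mol.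

Back to the barriers for one last look: in the calculation, the barrier in electronic energy above the reactant at its lowest located minimum at B3LYP-D3(BJ)/def2-SVP in the gas phase for the 4-hydroxyphenyl member, 27.7 kcal/mol, is lower than that for the cyanomethyl member, 29.4 kcal/mol.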